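The reaction as drawn is `c1c(c(ccc1/C=C(\C)C(N[C@@H]1[C@H](O)[C@@H:4](O)[C@@H]2[C@@H](OCO2)[C@@H]1O)=O)N1CCCC1)F.C1(=O)c2c(cccc2)C(=O)[N:9]1[O:7]>>O1[C@H]2[C@H]([C@@H]([C@H](NC(=O)/C(C)=C/c3ccc(N4CCCC4)c(F)c3)[C@H](O)[C:4]2O)O)OC1.c12ccccc1C([N:9]([OH:7])C2=O)=O`. On the left stand two molecules. The substrate carries an amide nitrogen on a ring of six carbons, and that ring shares an edge with a five-membered ring holding two oxygens. The amide belongs to a methyl-bearing alkene that ends in an aryl ring with a fluorine and a pyrrolidine ring. C4 bears a hydroxyl group and H4, and its two ring neighbours bear a hydroxyl group and an oxygen of the five-membered ring. In the phthalimide oxyl, O7 sits on N9, which stands between two carbonyl groups, and O7 carries the unpaired electron. On the right, the former H4 sits on O7, while C4 keeps its hydroxyl group and carries the unpaired electron. C4-H4 breaks and H4-O7 forms. In kind, the step is a hydrogen atom transfer to the phthalimide N-oxyl radical.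

The forecaster was shown the structures, the changing bonds, the method and the questions, and no number. The forecaster reasoned that the lone pair of the hydroxyl group on C4 should stabilize the developing radical. It reasoned that this should weaken the C4-H4 bond relative to a plain secondary position. The forecaster expected the electronegative oxygens on the neighbouring carbons to offset this benefit slightly, since the electrophilic oxyl should prefer an electron-rich hydrogen. The forecaster expected the new oxygen-hydrogen bond to be somewhat weaker than the carbon-hydrogen bond being broken, which would make the step mildly endothermic. The forecaster reasoned that contacts between the partners would be partly lost at the collinear transfer geometry, and it expected this loss to raise the barrier. The forecaster expected a nearly symmetric transfer of H4. It reasoned that the forming bond to O7 should be slightly shorter than the breaking bond to C4 because of the mildly late character and the smaller covalent radius of oxygen.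

The energies and coordinates stem from OrbMol v2, which is a neural network potential. The potential approximates ωB97M-V with def2-TZVPD. Electronic energies were corrected by a small network trained on like steps at the potential's target DFT level. For the energies, the zero is the complex of both partners, with gas-phase electronic energy. The calculation arrives at a barrier that comes to 19.2 kcal/mol. The blind forecast of 13.0 kcal/mol for the barrier lay 6.2 kcal/mol too low. The step itself comes out with a 0.2 kcal/mol reaction energy, from the first minimum to the last, the products lying together as one complex. On the phthalimide side, the optimised structures have N9-O7 measuring 1.25 Å at the reactant end of the path, N9-O7 at 1.33 Å at the saddle and N9-O7 at 1.37 Å at the product end. The breaking bond appears with C4-H4 at 1.10 Å at the path's reactant end and C4-H4 at 1.29 Å in the transition state. The guess of 1.29 Å for C4-H4 turned out right to the printed digit. The forming bond appears with H4-O7 of length 0.97 Å at the path's product end and H4-O7 at 1.28 Å at the transition state. The forecast of 1.24 Å for H4-O7 proved 0.04 Å too short. The barrier counts from a single conformer and arrangement of the partners, and a lower one may exist. Zero-point energy is left out of the electronic energies, while a hydrogen moves in this step. A hydrogen bond that is not drawn joins H4 to a hydroxyl oxygen (one bond from C4) at the saddle point and at the end. Not drawn is a hydrogen bond at all three points, from a hydrogen on nitrogen that stays on its atom to a carbonyl oxygen (two bonds from N9).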